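Let us put both alcohols on the board: `C[C@@H:8]([OH:9])[C@@H](C)C#N` and `C[C@@H:8]([OH:9])CC(N)=O`. In each, C8 carries a methyl group, H8 and the hydroxyl oxygen O9, and O9 carries H9. The fourth group on C8 is what we have changed. In the 1-cyanoethyl member it is a carbon bearing a methyl group and a cyano group. In the carbamoylmethyl member it is a methylene bearing an amide group. The change sits directly on C8, an atom that loses a bond to hydrogen, and the cyano or amide group stands one carbon further off. The step itself reads straight from the drawing: H8-H9 forms, C8-H8 and O9-H9 break, and C8-O9 rises to a double bond. At the transition state the reacting atoms form a ring of four atoms.

What might the groups do? The forecaster pictured C8 as turning electron-poor at the transition state. It argued that a cyano group would be the stronger deactivator of such a centre and that an amide group would do less harm. The carbamoylmethyl member was therefore expected to have the lower barrier. The forecaster judged that the difference would be small, since neither group was attached directly to the reacting carbon.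

Energies are given in electronic energy at ωB97M-V/def2-TZVP//B3LYP-D3(BJ)/def2-SVP in the gas phase, unless something else is named, and a barrier is counted from the minimum at the reactant end of the path. The blind forecast that the carbamoylmethyl member would have the lower barrier holds: the barrier in electronic energy above the minimum at the reactant end of the path at ωB97M-V/def2-TZVP//B3LYP-D3(BJ)/def2-SVP in the gas phase for the 1-cyanoethyl member, 88.2 kcal/mol, is higher than that for the carbamoylmethyl member, 85.5 kcal/mol. As for the size of the gap, the blind forecast of 1.5 kcal/mol for the gap by which the carbamoylmethyl member would lie below the other, both barriers taken in electronic energy above the minimum at the reactant end of the path at ωB97M-V/def2-TZVP//B3LYP-D3(BJ)/def2-SVP in the gas phase, came out 1.2 kcal/mol too small, which counts as a hit. Put directly, the barrier in electronic energy above the minimum at the reactant end of the path at ωB97M-V/def2-TZVP//B3LYP-D3(BJ)/def2-SVP in the gas phase of the carbamoylmethyl member lies 2.7 kcal/mol below that of the 1-cyanoethyl member.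

Now we look inside each transition state. Charges are IAO charges and bond orders are Wiberg bond orders in the IAO basis, at B3LYP-D3(BJ)/def2-SVP. The group stands on C8, and the bond to ask about is C8-H8. The calculation finds that at the transition state of the 1-cyanoethyl member, H8-H9 is less advanced than C8-H8, and at the transition state of the carbamoylmethyl member, C8-H8 is further along than H8-H9. Then we move to the hydroxyl end of the ring, to O9-H9. Here at the transition state of the 1-cyanoethyl member, H8-H9 is less advanced than O9-H9, and at the transition state of the carbamoylmethyl member, H8-H9 is less advanced than O9-H9.

Let us now take the whole of the reacting core across both members. The two members are about the same in the mean share of their change in bond order that the three forming and breaking bonds have made, the charge on H8, the charge on C8, the charge on O9, the charge on H9 and the synchronicity, all at the transition state. As for the position on the path, the transition state is central in both members.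

The step ends at `CC(=O)[C@@H](C)C#N` or `CC(=O)CC(N)=O`, each with dihydrogen. The reaction energy in electronic energy between the minima at the two ends of the path at ωB97M-V/def2-TZVP//B3LYP-D3(BJ)/def2-SVP in the gas phase for the 1-cyanoethyl member, 21.0 kcal/mol, is higher than that for the carbamoylmethyl member, 19.6 kcal/mol.

We can also put up a second pair of barriers. The 1-cyanoethyl member has a barrier of 85.9 kcal/mol in electronic energy above the minimum at the reactant end of the path at B3LYP-D3(BJ)/def2-SVP in the gas phase for the 1-cyanoethyl member. The carbamoylmethyl member has a barrier of 83.0 kcal/mol in electronic energy above the minimum at the reactant end of the path at B3LYP-D3(BJ)/def2-SVP in the gas phase for the carbamoylmethyl member.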